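The reactant `[H]/N=[C:5](/[NH2:1])C[CH:3]=[C:2](N)N` carries two nitrogen-rich ends joined by a methylene group. At one end stands C5, which is doubly bonded to an imine nitrogen and singly bonded to the amino group N1. At the other end stands an alkene, C3 bound to C2, in which C2 bears two further amino groups and C3 bears a hydrogen and the methylene link. In the product `[H]/N=[C:5]1\C[CH:3]1[C:2](N)(N)[NH2:1]`, C5, the methylene carbon and C3 make up a three-membered ring, the imine stays on C5, and C2 sits outside the ring with three amino groups. Read from the drawings, C5-C3 forms, C2-N1 forms and C5-N1 breaks, while C2-C3 drops to a single bond. With its atoms labelled, the step is `[H]/N=[C:5](\C[CH:3]=[C:2](N)N)[NH2:1]>>[H]/N=[C:5]1\C[CH:3]1[C:2](N)(N)[NH2:1]`. The reacting atoms C5, C3, C2 and N1 form a ring of four atoms at the transition state.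

From the structures alone, the forecaster reasoned that C3 should act as the nucleophilic carbon of the diamino alkene and that C5 should be the electrophilic partner. It expected C3 to reach for C5 as the opening motion, with positive charge gathering on C2 under the support of its two amino groups. The forecaster pictured N1 leaving C5 only afterwards, and it expected the bond from N1 to C2 to close at the end. The path should on this reasoning have one saddle point but two distinct stages of bond change. The forecaster judged that the small ring and the sacrificed conjugation of the alkene should make the product costly, so the saddle point was expected to lie late. The forecaster thought that the shift of nitrogen and the ring closure in a tight geometry should demand a large barrier, for which it named a figure.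

To follow the path, two conventions are needed: energies are given in electronic energy at B3LYP-D3(BJ)/def2-SVP in the gas phase, unless something else is named, and a barrier is counted from the minimum at the reactant end of the path, and the bond orders are of Wiberg's kind, in the IAO basis.

The place to look in the middle of the bond changes is the four-atom ring, where N1 is held between its old and its new carbon. In the calculation, 50% into the stretch of the path in which the bonds change, the electronic energy at B3LYP-D3(BJ)/def2-SVP in the gas phase stands at 77.5 kcal/mol above the minimum at the reactant end of the path; C5-C3 is 1.89 Å long (bond order 0.40), C2-N1 is 1.63 Å long (0.72), C5-N1 is 1.51 Å long (0.85). On the sequence of the two new bonds, the blind forecast that C5-C3 would change before C2-N1 along the path does not hold: along the path C5-C3 lags behind C2-N1. The old bond of N1 can be set against the new one as well: along the path C2-N1 changes before C5-N1. The blind forecast that N1 would leave C5 before its bond to C2 closed therefore does not hold. Concerning the number of stages, the blind forecast that the path would run in two stages does not hold: the path has a single stage.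

Where does the saddle point lie? According to the computed path, the transition state lies at 64% of the stretch of the path in which the bonds change. The blind forecast that the transition state would be late holds: judged by how far the bond changes have come, the transition state is late.

What remains is the product end, where the question is how far N1 has withdrawn from C5 and what the closed three-membered ring costs. There, 99% into the stretch of the path in which the bonds change, the electronic energy at B3LYP-D3(BJ)/def2-SVP in the gas phase stands at 52.5 kcal/mol above the minimum at the reactant end of the path; C5-C3 is 1.50 Å long (bond order 0.94), C2-N1 is 1.48 Å long (0.95), C5-N1 is 2.21 Å long (0.09).

The top of the path corresponds to an 81.4 kcal/mol barrier in electronic energy above the minimum at the reactant end of the path at B3LYP-D3(BJ)/def2-SVP in the gas phase. A single-point refinement on the same geometries yields a 77.6 kcal/mol barrier in electronic energy above the minimum at the reactant end of the path at ωB97M-V/def2-TZVP//B3LYP-D3(BJ)/def2-SVP in the gas phase. For the height of the climb, the blind forecast of 45.0 kcal/mol for the barrier in electronic energy above the minimum at the reactant end of the path at B3LYP-D3(BJ)/def2-SVP in the gas phase came out 36.4 kcal/mol too low.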